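`CC(C)(C)[C:2]1=[CH:1][C@H:5]2[N:11]=[N:7][C@:10]1(C)[N:9]=[N:4]2`

Reading the reactant first: a tert-butyl group sits on C2 and a methyl group on C10, the bridgehead next to it, while C5, the other bridgehead, bears a hydrogen. Drawn out, the step is `CC(C)(C)[C:2]1=[CH:1][C@H:5]2[N:11]=[N:7][C@:10]1(C)[N:9]=[N:4]2>>CC(C)(C)[c:2]1[c:10](C)[n:7][n:11][cH:5][cH:1]1.[N:4]#[N:9]`. The step drawn here, read from left to right, is a retro-Diels-Alder loss of dinitrogen from the bicyclic adduct of an azine and an alkyne. The left side is one molecule, `CC(C)(C)[C:2]1=[CH:1][C@H:5]2[N:11]=[N:7][C@:10]1(C)[N:9]=[N:4]2`, a bicycle in which C5 and C10 are linked by three two-atom bridges: the C2-C1 double bond, the N11-N7 double bond and the N9-N4 double bond. The right side is two molecules: dinitrogen `[N:4]#[N:9]`, made of N4 and N9, and the pyridazine `C[c:10]1[n:7][n:11][cH:5][cH:1][c:2]1C(C)(C)C`, whose six-membered ring holds C1, C2, C5, C10, N7 and N11. C10-N9 breaks and N4-C5 breaks, and the bridge of N9 and N4 leaves as a molecule of its own. N9-N4 rises to a triple bond. No bond forms between atoms that were unbonded in the reactant. In the ring, C10-N7, C10-C2, C5-N11 and C5-C1, drawn single on the left, gain double-bond character, while C2-C1 and N11-N7, drawn double on the left, give up part of theirs. C5 and C10 each go from four bonded neighbours to three. Throughout this class one molecule becomes two; energies, geometries and harmonic frequencies alike come from B3LYP-D3(BJ)/def2-SVP, gas phase; the two reaction energies told here are taken between the separate, relaxed molecules of the two sides, as the product side's energy less the reactant side's; each species counts as an ideal gas at 1 atm, 298.15 K. The correction of this step is -13.1 kcal/mol: its reaction energy is -57.8 kcal/mol in electronic energy and -70.9 kcal/mol in free energy. -12.3 kcal/mol is the entropy term by itself: splitting one molecule into two trades vibration for translation and rotation; the rest of the correction, -0.8 kcal/mol, is zero-point energy and thermal enthalpy. Leaving the class aside and counting all 8,144 computed steps in which one molecule becomes two, none larger than 24 non-hydrogen atoms, around a median of -15.1 kcal/mol, four in five of the corrections lie from -17.1 kcal/mol to -13.3 kcal/mol; for a step whose class is not counted, that gives: electronic reaction energy less 15.1 kcal/mol, margin 2.0 kcal/mol. That margin comes from the steps counted, most of which lose a small molecule, and does not hold for every class: many steps that split a molecule take off about 18 kcal/mol. Within the class, over 44 counted steps, the correction has its median at -13.4 kcal/mol; -14.2 kcal/mol to -13.1 kcal/mol holds four of five; this step lies at the upper end of that range. The class's rule gives a further step's reaction energy in free energy as its electronic reaction energy less 13.4 kcal/mol, give or take 0.8 kcal/mol, that range's farthest reach from its median; a margin here is on the correction alone, not on the reaction energy's own accuracy. Worked on this step, the rule by the count of molecules gives -72.9 kcal/mol; computed: -70.9 kcal/mol; 2.0 kcal/mol apart, inside the count's margin of 2.0 kcal/mol. The class's rule yields -57.8 kcal/mol less 13.4 kcal/mol, that is -71.2 kcal/mol, and leaves 0.3 kcal/mol to the computed -70.9 kcal/mol: inside the class's margin of 0.8 kcal/mol; of the two the class's rule lands nearer.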